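`CC(=O)O[C@H:1]1[CH2:8][C:6](c2ccccc2)=[N:3]1`

Let us stand at the board with the reactant and read off what sits on each ring atom. C1 carries an acetoxy group and one hydrogen, and it is drawn as a stereocentre. C6 carries a phenyl ring. C8 is a methylene group, and it stands between C1 and C6. N3 bears no substituent: it is joined to C1 by a single bond and to C6 by a double bond. The ring has four members, three carbons and one nitrogen. The reaction on the board is `CC(=O)O[C@H:1]1[CH2:8][C:6](c2ccccc2)=[N:3]1>>CC(=O)O/[CH:1]=[N:3]/[C:6](c1ccccc1)=[CH2:8]`.

Now we compare the two sides, bond by bond. C8-C1 breaks, so the ring is gone and an open chain remains. C8-C6 rises to a double bond, so C8 is a terminal methylene group on the right. N3-C1 rises to a double bond. C6-N3 drops to a single bond. The acetoxy group stays on C1, the phenyl ring stays on C6, and C1 keeps its hydrogen. The stereocentre at C1 is gone on the right.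

The step drawn here, read from left to right, is a four-electron ring opening of a 1-azetine.

We need our terms on the board as well. For what comes, energies are given in electronic energy at B3LYP-D3(BJ)/def2-SVP in the gas phase, unless something else is named, and a barrier is counted from the minimum at the reactant end of the path. Likewise, by bond order is meant the Wiberg bond order in the IAO basis.

We put a finger on C8 and C1, the two atoms of the bond that breaks. 4% into the stretch of the path in which the bonds change, the electronic energy at B3LYP-D3(BJ)/def2-SVP in the gas phase stands at 11.1 kcal/mol above the minimum at the reactant end of the path; C8-C1 is 1.69 Å long (bond order 0.91).

How many stages does the path have? The path has a single stage.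

Where does the transition state lie? The transition state lies at 41% of the stretch of the path in which the bonds change. Judged by how far the bond changes have come, the transition state is central.

And how high does it stand? The climb to it comes out as a 27.4 kcal/mol barrier in electronic energy above the minimum at the reactant end of the path at B3LYP-D3(BJ)/def2-SVP in the gas phase. Beside that stands a 30.5 kcal/mol barrier in electronic energy above the minimum at the reactant end of the path at ωB97M-V/def2-TZVP//B3LYP-D3(BJ)/def2-SVP in the gas phase.

Where along the stretch does the breaking bond reach its midpoint? C8-C1 is half changed at 42% of the stretch of the path in which the bonds change.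

Now we turn to C8 and C1 once more. 51% into the stretch of the path in which the bonds change, the electronic energy at B3LYP-D3(BJ)/def2-SVP in the gas phase stands at 25.4 kcal/mol above the minimum at the reactant end of the path; C8-C1 is 2.18 Å long (bond order 0.36). At 51% of that stretch the path is not yet at its end: the energy there lies 32.1 kcal/mol above the minimum at the product end of the path. For the whole step we write down a reaction energy of -6.7 kcal/mol in electronic energy between the minima at the two ends of the path at B3LYP-D3(BJ)/def2-SVP in the gas phase.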